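The ring of five atoms in which the bonds change is drawn in `C[N-:7][N+:8]#[C:4]C(F)(F)F.c1cncc(C[C:1]#[CH:6])c1>>C[n:7]1[n:8][c:4](C(F)(F)F)[cH:6][c:1]1Cc1cccnc1`: N7, N8 and C4 belong to one molecule, C1 and C6 to the other. The molecule with three of the ring atoms is a short open chain. N7 bears a methyl group and a formal negative charge and is singly bonded to N8, which bears a formal positive charge. N8 is triple-bonded to C4, and C4 bears a trifluoromethyl group. The other molecule is a pyridine with a methylene group on the ring carbon meta to the ring nitrogen. That methylene group is attached to C1, which is triple-bonded to C6, and C6 bears one hydrogen at the end of the chain. Two bonds form, C4-C6 between the two carbons and N7-C1 between the methylated nitrogen and the carbon that carries the methylene group. No bond breaks. The product contains a new ring of five atoms, two of them adjacent nitrogens. In that ring, C4-N8 and C6-C1, each triple as drawn in the starting molecules, are double bonds, and the formal charges on N7 and N8 are gone. A card (a summary in numbers, counted over reactions of one class) of this reaction's class rests on 30 reactions that we have computed ourselves; each is, as drawn, a 1,3-dipolar cycloaddition of a nitrile imine to an alkyne; all of them pair a nitrile imine with a terminal alkyne; the card takes, of each reaction, the path that bonds the substituted carbon of the alkyne to the nitrogen end of the dipole. At ωB97M-V/def2-TZVP//B3LYP-D3(BJ)/def2-SVP in the gas phase, all energies are electronic; a barrier counts from the separated molecules. The barriers on the card centre on a median of 6.0 kcal/mol and, for eight of ten, stay between 1.4 kcal/mol and 8.8 kcal/mol. As an estimate for a member left out, the median of the others has a mean absolute error of 2.5 kcal/mol; for 47% of the members it lies within two kcal/mol. For this reaction the estimate, the median of the other members, is 6.0 kcal/mol. Computed for this reaction itself, the barrier is 7.0 kcal/mol. That lies inside the span of the card's middle eight tenths. The estimate came out 1.0 kcal/mol too low, a miss smaller than the card's mean error of 2.5 kcal/mol. At the saddle point, C4-C6 spans 2.24 Å to 2.35 Å over the card's middle eight tenths, is estimated at 2.30 Å and calculated at 2.24 Å; N7-C1 spans 2.45 Å to 2.70 Å over the card's middle eight tenths, is estimated at 2.62 Å and calculated at 2.59 Å.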